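`O=C1CC[N+:6](=[CH2:9])[N-:2]1.c1cncc([C:1]#[CH:7])c1`

Each alkyne carries one group on its inner carbon C1 and a hydrogen on its terminal carbon C7: `C#Cc1cccnc1` has the 3-pyridyl group there and `C#CC(F)(F)F` has the trifluoromethyl group. Both meet the same five-membered ring, written with its labels as `O=C1CC[N+:6](=[CH2:9])[N-:2]1`. Its methylene carbon C9 is doubly bonded to N6, and N2, next to N6, is bonded to the carbonyl carbon. N6 bears the formal positive charge and N2 the formal negative one.

The reaction as drawn for the 3-pyridyl member is `O=C1CC[N+:6](=[CH2:9])[N-:2]1.c1cncc([C:1]#[CH:7])c1>>O=C1CC[N:6]2[CH2:9][C:1](c3cccnc3)=[CH:7][N:2]12`. Two new bonds form, C9-C1 and N2-C7. The one change sits on C1, an atom that gains a bond, and C7, the other alkyne carbon to gain one, stands next to it.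

What should that change do to the barrier? The forecaster pictured N2 attacking C7 as the nucleophilic end of the dipole. It reasoned that the trifluoromethyl group would pull the alkyne orbitals down sharply and make C7 distinctly electrophilic. The forecaster thought the 3-pyridyl group would act more mildly on those orbitals. It expected the 3-pyridyl conjugation to recover part but not all of the difference. The forecaster concluded that the trifluoromethyl alkyne would have the lower barrier and guessed how wide the gap would be.

For the energies, unless the sentence names something else, read every energy as electronic energy at ωB97M-V/def2-TZVP on geometries from B3LYP-D3(BJ)/def2-SVP in the gas phase and every barrier as measured from the separated molecules. On the direction of the effect, the blind forecast that the trifluoromethyl member would have the lower barrier holds: the barrier in electronic energy above the separated molecules at ωB97M-V/def2-TZVP//B3LYP-D3(BJ)/def2-SVP in the gas phase for the 3-pyridyl member, 10.2 kcal/mol, is higher than that for the trifluoromethyl member, 3.7 kcal/mol. As for its size, the blind forecast of 3.0 kcal/mol for the gap by which the trifluoromethyl member would lie below the other, both barriers taken in electronic energy above the separated molecules at ωB97M-V/def2-TZVP//B3LYP-D3(BJ)/def2-SVP in the gas phase, came out 3.5 kcal/mol too small. In the calculation, the barrier in electronic energy above the separated molecules at ωB97M-V/def2-TZVP//B3LYP-D3(BJ)/def2-SVP in the gas phase of the 3-pyridyl member lies 6.5 kcal/mol above that of the trifluoromethyl member. A second pair of numbers comes from the method that supplied the geometries: the barrier in electronic energy above the separated molecules at B3LYP-D3(BJ)/def2-SVP in the gas phase for the trifluoromethyl member, -0.4 kcal/mol, is lower than that for the 3-pyridyl member, 6.2 kcal/mol.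

Where does each step end? The products are `O=C1CC[N:6]2[CH2:9][C:1](c3cccnc3)=[CH:7][N:2]12` and `O=C1CC[N:6]2[CH2:9][C:1](C(F)(F)F)=[CH:7][N:2]12`, with N6, C9, C1, C7 and N2 now in one ring, the N6-C9 double bond now single and a double bond left between C1 and C7. The reaction energy in electronic energy between the separate, relaxed molecules of the two sides at ωB97M-V/def2-TZVP//B3LYP-D3(BJ)/def2-SVP in the gas phase for the trifluoromethyl member, -66.4 kcal/mol, is lower than that for the 3-pyridyl member, -59.3 kcal/mol.

How do the two transition states compare? The group stands on C1. The next bond to ask about is C9-C1. The calculation has 2.28 Å for C9-C1 and 2.13 Å for N2-C7 at the transition state of the 3-pyridyl member, beside 2.26 Å for C9-C1 and 2.20 Å for N2-C7 at the transition state of the trifluoromethyl member. For progress along each bond, bond orders are Wiberg bond orders in the IAO basis, at B3LYP-D3(BJ)/def2-SVP. The two members are about the same in the C9-C1 distance, the share of its change in bond order that C9-C1 has made and the share of its change in bond order that N2-C7 has made, all at the transition state. C9-C1 and N2-C7 are about equally far along at the transition state of the 3-pyridyl member, and at the transition state of the trifluoromethyl member, C9-C1 and N2-C7 are about equally far along. On position along the path, the transition state is early in both members.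

The remaining new bond joins N2 to the terminal carbon C7. N2-C7 at the transition state of the trifluoromethyl member, 2.20 Å, is longer than that bond at the transition state of the 3-pyridyl member, 2.13 Å.

Does the N2-C7 distance at the transition state go along with the barrier here?

In this pair the lower barrier in electronic energy above the separated molecules at ωB97M-V/def2-TZVP//B3LYP-D3(BJ)/def2-SVP in the gas phase goes with the longer N2-C7 distance at the transition state.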